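Which bonds have to be made and broken in `CSc1ccc([N:2]=[N+:1]=[N-:7])cc1.CO[C:8]#[CH:6]>>CO[c:8]1[n:2](-c2ccc(SC)cc2)[n:1][n:7][cH:6]1`, and what should I make of its barrier?

The step drawn here, read from left to right, is a 1,3-dipolar cycloaddition of an azide to an alkyne. Two new bonds have to be made, N2-C8 and N7-C6, and no bond breaks outright. Three bonds stay between the same atoms and give up bond order: N2-N1, N1-N7 and C8-C6.

Let us take the partners one at a time. The left-hand molecule, `CSc1ccc([N:2]=[N+:1]=[N-:7])cc1`, is an aryl azide. Its chain of three nitrogens runs N2, N1, N7. N2 is attached to the benzene ring, N1 is the middle nitrogen and carries the formal positive charge, and N7 is the terminal nitrogen and carries the formal negative charge. N2-N1 and N1-N7 are both drawn as double bonds. The benzene ring also carries a methylthio group, para to the azide. Neither its sulfur nor its methyl carbon is among the labelled atoms.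

The right-hand molecule, `[CH:6]#[C:8]OC`, is methoxyacetylene, and C8-C6 is its triple bond. C8 bears the methoxy group through oxygen, and C6 bears a hydrogen. The two ends of the alkyne differ, and the drawn pairing is specific: N2, the nitrogen with the aryl group, bonds to C8, the carbon with the methoxy group, while the terminal N7 bonds to C6, the carbon with the hydrogen. At the saddle point the reacting atoms form a ring of five atoms.

The product, `CO[c:8]1[cH:6][n:7][n:1][n:2]1-c1ccc(SC)cc1`, is a triazole, and its new ring holds N2, N1, N7, C6 and C8, with the aryl group on N2 and the methoxy group on C8.

Counted from the separated molecules: electronic energies, gas phase, geometries from B3LYP-D3(BJ)/def2-SVP throughout. The barrier of this step: 12.7 kcal/mol at B3LYP-D3(BJ)/def2-SVP; 16.6 kcal/mol at B3LYP-D3(BJ)/def2-TZVP; the move, +3.9 kcal/mol. In its class, 131 steps computed alike, the same change comes to +3.6 kcal/mol in the median and to between +3.0 kcal/mol and +4.9 kcal/mol in eight of ten: this step lies inside that span. The barrier at B3LYP-D3(BJ)/def2-SVP with the class's median added came within 1.3 kcal/mol of the barrier at B3LYP-D3(BJ)/def2-TZVP in eight of ten or more of these steps: allow for as much on a next step of the class. For this step the sum is 16.3 kcal/mol and the barrier at B3LYP-D3(BJ)/def2-TZVP 16.6 kcal/mol: 0.3 kcal/mol apart, within the allowance; with nothing added the two barriers lie 3.9 kcal/mol apart; this step is itself among the 131 steps counted.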